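Student: How far along its path does the saddle point of this step lie, and where does that stand among steps of its kind?

Tutor: Let us begin at the reactant end of the path, before any bond has started to change. The step as drawn runs `N#C[C:1]1=[C:8](C(F)(F)F)[C@@H:5]2O[C@H:6]1[CH:2]=[CH:3]2>>N#C[c:1]1[c:8](C(F)(F)F)[cH:5]o[cH:6]1.[CH:3]#[CH:2]`. As drawn, from left to right, this step is a retro-Diels-Alder loss of an alkyne from a 7-oxanorbornadiene to a furan.

Take the reactant `N#C[C:1]1=[C:8](C(F)(F)F)[C@H:5]2[CH:3]=[CH:2][C@@H:6]1O2` atom by atom. It has two bridgehead carbons, C5 and C6, each bearing one hydrogen. Three bridges join them. One bridge is the oxygen atom alone, bonded to both C5 and C6. A second runs from C5 through C8 and C1 to C6, and C8-C1 is a double bond. The third runs from C5 through C3 and C2 to C6, and C2-C3 is a double bond too. The second bridge carries the substituents: the cyano group stands on C1 and the trifluoromethyl group on C8. The third bridge carries hydrogen alone, one on C2 and one on C3. C5, the bridgehead bonded to C3, has the trifluoromethyl-bearing C8 as its neighbour. C6, the bridgehead bonded to C2, has the cyano-bearing C1 as its neighbour. The two bridgeheads differ as drawn in what stands next to them.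

Now read across the arrow. Two bonds break, C5-C3 and C6-C2, and the drawing shows no new bond between atoms that were apart. Both carbon-oxygen bonds stay. C2 and C3 leave as the alkyne `[CH:3]#[CH:2]`, each with its hydrogen, and C2-C3, a double bond in the reactant, is the triple bond of that small product. The oxygen, C5, C8, C1 and C6 make up the five-membered ring of the furan `N#C[c:1]1[cH:6]o[cH:5][c:8]1C(F)(F)F`. Inside that ring, drawn with alternating bonds, C5-C8 rises to a double bond, C1-C6 rises to a double bond, and C8-C1 drops to a single bond. The furan keeps both substituents, the cyano group on C1 and the trifluoromethyl group on C8, and a hydrogen on each of C5 and C6, the two carbons bonded to its oxygen. That is the whole change from one end of the path to the other: one molecule in, two molecules out.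

How far a bond has come means the share that it has made of its change in Wiberg bond order between the path's two ends; energies are electronic, at B3LYP-D3(BJ)/def2-SVP, in the gas phase, counted from the minimum at the reactant end of the path. 37.8 kcal/mol is the barrier, +11.6 kcal/mol the reaction energy. The saddle point has C5-C3 at 2.19 Å (bond order 0.37) and C6-C2 at 2.11 Å (bond order 0.41). There the two breaking bonds have come 60% of their way on the mean; in its class, 224 steps computed alike, the median is 60% and eight of ten lie between 59% and 63%: this step lies at that median. Of these steps the half with a reaction energy of +11.2 kcal/mol or under has its saddle points at a median of 60%, the other half at 61%: within a point of each other: in this class the two halves do not part; this step is of the more uphill half. Three classes computed alike, in the order of their median reaction energies, each with that median and with the median of how far the bonds have come at its saddle points: an addition of a singlet carbene to an alkene (cyclopropanation), 40 steps: -47.4 kcal/mol, 34%; a 1,3-dipolar cycloaddition of a nitrile sulfide to a carbonyl group, 66 steps: -23.5 kcal/mol, 32%; this step's class, 224 steps: +11.2 kcal/mol, 60%. In this step's class the bonds have come within 3 points of the class's median in eight of ten or more of the steps: so much to allow for on a next step of the class. At the more reliable ωB97M-V/def2-TZVP the median reaction energy for the 1,3-dipolar cycloaddition of a nitrile sulfide to a carbonyl group would be about -36 kcal/mol in place of -23.5 kcal/mol.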